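`C[C:5](=[CH2:9])[O:4][CH2:6][C:8]#[C:3]c1ccco1`

A: C3 carries a furan ring and is triply bonded to C8. C6 is a methylene group between C8 and O4. C5 carries a methyl group, is bonded to O4, and is doubly bonded to the methylene end C9. The step as drawn: `C[C:5](=[CH2:9])[O:4][CH2:6][C:8]#[C:3]c1ccco1>>C[C:5]([CH2:9][C:3](c1ccco1)=[C:8]=[CH2:6])=[O:4]`.

B: Which bonds change?

A: C9-C3 forms and O4-C6 breaks. C5-O4 rises to a double bond, C6-C8 rises to a double bond, and C9-C5 drops to a single bond. The C8-C3 triple bond is drawn as a double bond in the product, where C3, C8 and C6 are joined by two double bonds.

The step drawn here, read from left to right, is a propargyl Claisen-type [3,3]-sigmatropic rearrangement to an allene.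

B: What do the reacting atoms look like at the saddle point?

A: They form a ring of six atoms.

B: How high does that saddle point lie, and how far does the number differ from level to level?

A: The saddle point and the minima on both sides were optimised at B3LYP-D3(BJ)/def2-SVP, and every other level is a single point on those geometries. The level is B3LYP-D3(BJ)/def2-SVP in the gas phase, the energies are given in electronic energy and a barrier is counted from the reactant at its lowest located minimum, unless something else is named. The calculation gives a 27.1 kcal/mol barrier above the reactant at its lowest located minimum, in electronic energy at B3LYP-D3(BJ)/def2-SVP in the gas phase.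

B: And the next level with that basis set?

A: Its single point comes with a 28.0 kcal/mol barrier above the reactant at its lowest located minimum, in electronic energy at PBE0-D3(BJ)/def2-SVP//B3LYP-D3(BJ)/def2-SVP in the gas phase.

B: Then the pair with one functional and two basis sets?

A: That pair opens with a 31.0 kcal/mol barrier above the reactant at its lowest located minimum, in electronic energy at M06-2X/6-31G(d)//B3LYP-D3(BJ)/def2-SVP in the gas phase. It closes with a 33.1 kcal/mol barrier above the reactant at its lowest located minimum, in electronic energy at M06-2X/def2-TZVP//B3LYP-D3(BJ)/def2-SVP in the gas phase.

B: And the two remaining levels?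

A: The single points have a 32.4 kcal/mol barrier above the reactant at its lowest located minimum, in electronic energy at ωB97X-D/def2-TZVP//B3LYP-D3(BJ)/def2-SVP in the gas phase. Beside it stands a 31.5 kcal/mol barrier above the reactant at its lowest located minimum, in electronic energy at ωB97M-V/def2-TZVP//B3LYP-D3(BJ)/def2-SVP in the gas phase.

B: Now the reaction energies, in the same order of levels.

A: The geometry's own level gives a -25.9 kcal/mol reaction energy between the reactant and the product, each at its lowest located minimum, in electronic energy at B3LYP-D3(BJ)/def2-SVP in the gas phase. Next comes a -26.9 kcal/mol reaction energy between the reactant and the product, each at its lowest located minimum, in electronic energy at PBE0-D3(BJ)/def2-SVP//B3LYP-D3(BJ)/def2-SVP in the gas phase. The pair then has a -23.9 kcal/mol reaction energy between the reactant and the product, each at its lowest located minimum, in electronic energy at M06-2X/6-31G(d)//B3LYP-D3(BJ)/def2-SVP in the gas phase. Its second member has a -22.1 kcal/mol reaction energy between the reactant and the product, each at its lowest located minimum, in electronic energy at M06-2X/def2-TZVP//B3LYP-D3(BJ)/def2-SVP in the gas phase. After that stands a -25.9 kcal/mol reaction energy between the reactant and the product, each at its lowest located minimum, in electronic energy at ωB97X-D/def2-TZVP//B3LYP-D3(BJ)/def2-SVP in the gas phase. The list closes with a -25.2 kcal/mol reaction energy between the reactant and the product, each at its lowest located minimum, in electronic energy at ωB97M-V/def2-TZVP//B3LYP-D3(BJ)/def2-SVP in the gas phase.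

B: Back to the barrier. Measured against the geometry's own level, how large is each shift? Start with the level on the same basis set.

A: Going from B3LYP-D3(BJ)/def2-SVP to PBE0-D3(BJ)/def2-SVP//B3LYP-D3(BJ)/def2-SVP, in electronic energy in the gas phase, moves the barrier, counted from the reactant at its lowest located minimum, by 0.9 kcal/mol: the two values count as about the same.

B: And the pair?

A: For its opening member, going from B3LYP-D3(BJ)/def2-SVP to M06-2X/6-31G(d)//B3LYP-D3(BJ)/def2-SVP, in electronic energy in the gas phase, raises the barrier, counted from the reactant at its lowest located minimum, by 3.9 kcal/mol. For its second member, going from B3LYP-D3(BJ)/def2-SVP to M06-2X/def2-TZVP//B3LYP-D3(BJ)/def2-SVP, in electronic energy in the gas phase, raises the barrier, counted from the reactant at its lowest located minimum, by 6.0 kcal/mol.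

B: The remaining two?

A: Going from B3LYP-D3(BJ)/def2-SVP to ωB97X-D/def2-TZVP//B3LYP-D3(BJ)/def2-SVP, in electronic energy in the gas phase, raises the barrier, counted from the reactant at its lowest located minimum, by 5.3 kcal/mol. Finally, going from B3LYP-D3(BJ)/def2-SVP to ωB97M-V/def2-TZVP//B3LYP-D3(BJ)/def2-SVP, in electronic energy in the gas phase, raises the barrier, counted from the reactant at its lowest located minimum, by 4.4 kcal/mol.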